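The ring of `COC(=O)O[C:1]1=[CH:4][CH2:6][O:2][C:7](=O)[CH2:5]1` has six atoms: C1, C4, C6, O2, C7 and C5. C1 carries the carbonate group through its oxygen and is doubly bonded to C4. C7 is the lactone carbonyl carbon, and O2 is the ring oxygen joined to it. C5 is a methylene between C1 and C7, and C6 is a methylene between C4 and O2.

Which bonds must change? C5-C7 and C6-O2 break. C5-C1, C4-C6 and O2-C7 each rise to a double bond, and C1-C4 drops to a single bond. What remains is the diene `[CH2:6]=[CH:4][C:1](=[CH2:5])OC(=O)OC`, with the carbonate group on C1, beside the carbon dioxide `O=C=O`.

What may one expect from the structures alone? The forecaster judged it costly to break a carbon-carbon bond next to a carbonyl and a carbon-oxygen bond of an allylic ester at once. It expected the carbonate group to shift the barrier only mildly. For the balance of the step, the forecaster reasoned that two sigma bonds would be traded for a new carbon-carbon pi bond and the strong second carbonyl bond of carbon dioxide. It expected the products to lie below the reactant in electronic energy, helped by the conjugated diene and by carbon dioxide.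

Which number belongs to the barrier? Here, barriers are counted from the reactant at its lowest located minimum; unless something else is named they are given in electronic energy, in the gas phase, at ωB97M-V/def2-TZVP//B3LYP-D3(BJ)/def2-SVP. The calculation gives a barrier of 43.3 kcal/mol in electronic energy above the reactant at its lowest located minimum at ωB97M-V/def2-TZVP//B3LYP-D3(BJ)/def2-SVP in the gas phase. For the climb itself, the blind forecast of 42.0 kcal/mol for the barrier in electronic energy above the reactant at its lowest located minimum at ωB97M-V/def2-TZVP//B3LYP-D3(BJ)/def2-SVP in the gas phase lies 1.3 kcal/mol under the calculated value and counts as a hit.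

What separates the two sides of the step? The two sets of molecules differ by a reaction energy of 2.1 kcal/mol in electronic energy between the separate, relaxed molecules of the two sides at ωB97M-V/def2-TZVP//B3LYP-D3(BJ)/def2-SVP in the gas phase. The blind forecast of -8.0 kcal/mol for the reaction energy in electronic energy between the separate, relaxed molecules of the two sides at ωB97M-V/def2-TZVP//B3LYP-D3(BJ)/def2-SVP in the gas phase lies 10.1 kcal/mol under the calculated value.

What happens to the barrier as the kind of energy changes? The first move from the bare energy brings a barrier of 40.9 kcal/mol in electronic energy with zero-point energy above the reactant at its lowest located minimum at ωB97M-V/def2-TZVP//B3LYP-D3(BJ)/def2-SVP in the gas phase. Next comes a barrier of 40.9 kcal/mol in enthalpy above the reactant at its lowest located minimum at ωB97M-V/def2-TZVP//B3LYP-D3(BJ)/def2-SVP in the gas phase. The free energy of activation is the difference in Gibbs free energy between the saddle point and the reactant, the quantity that enters the rate of the step. The harmonic treatment gives a barrier of 41.4 kcal/mol in free energy (harmonic, 1 atm) above the reactant at its lowest located minimum at ωB97M-V/def2-TZVP//B3LYP-D3(BJ)/def2-SVP in the gas phase. Treating the low modes differently gives a barrier of 41.1 kcal/mol in free energy (low modes after Grimme, 1 atm) above the reactant at its lowest located minimum at ωB97M-V/def2-TZVP//B3LYP-D3(BJ)/def2-SVP in the gas phase. With the other standard state, the two treatments stand at a barrier of 41.4 kcal/mol in free energy (harmonic, 1 M) above the reactant at its lowest located minimum at ωB97M-V/def2-TZVP//B3LYP-D3(BJ)/def2-SVP in the gas phase and a barrier of 41.1 kcal/mol in free energy (low modes after Grimme, 1 M) above the reactant at its lowest located minimum at ωB97M-V/def2-TZVP//B3LYP-D3(BJ)/def2-SVP in the gas phase.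

What do other levels make of the same structures? On the geometries optimised at B3LYP-D3(BJ)/def2-SVP, the saddle point's and those of the minima on both sides, the barrier in electronic energy above the reactant at its lowest located minimum in the gas phase comes to 38.1 kcal/mol at B3LYP-D3(BJ)/def2-SVP, 37.8 kcal/mol at B3LYP/6-31G(d), 37.1 kcal/mol at B3LYP-D3(BJ)/6-31G(d), 45.0 kcal/mol at M06-2X/def2-TZVP and 43.3 kcal/mol at ωB97M-V/def2-TZVP. Two of these can be set directly against the level of the geometries. Set against B3LYP-D3(BJ)/def2-SVP, B3LYP/6-31G(d)//B3LYP-D3(BJ)/def2-SVP moves the barrier, counted from the reactant at its lowest located minimum, by 0.3 kcal/mol, which counts as about the same, both in electronic energy in the gas phase. Set against B3LYP-D3(BJ)/def2-SVP, M06-2X/def2-TZVP//B3LYP-D3(BJ)/def2-SVP raises the barrier, counted from the reactant at its lowest located minimum, by 6.9 kcal/mol, both in electronic energy in the gas phase.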